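Student: How close can one come to the barrier and the transition state of this step from the drawn structures alone?

Let us begin with what the forecaster could see. It had the two molecules and the product, the list of bonds that change, and the method and medium to be used. It had no energy, no length and no bond order from the calculation. The step is `C[C:2](=O)[NH2:4].[O:3]=[NH:5]>>C[C:2](=O)[O:3][NH:5][NH2:4]`. To fix the names, partner A is `C[C:2]([NH2:4])=O`, which bears C2 and N4, and partner B is `[NH:5]=[O:3]`, which bears O3 and N5. Reading the drawing, N5-N4 forms and C2-O3 forms, while C2-N4 breaks. The bond N5-O3, drawn double in partner B, drops to a single bond in the product `CC(=O)ONN`. The four labelled atoms close a ring of four at the transition state.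

Now the reasoning. The forecaster reasoned that an exchange of bonds around four centres is an awkward arrangement for the orbitals. It thought that the amide carbon-nitrogen bond is strong and that its tie to the carbonyl group would be given up on the way. In the forecaster's view the two new single bonds would be weaker than what is lost. The forecaster concluded that the barrier should be high. It expected the methyl group on the carbonyl carbon to give no help. The forecaster assumed a climb in energy toward the product, so it expected a transition state that looks like the product. The old carbon-nitrogen bond should then be stretched a good way from its amide length, and the new nitrogen-nitrogen bond should already be fairly developed.

We turn to the calculation, geometry to begin with. At the amide end the optimised structure has C2-N4 at 1.36 Å at the reactant end of the path. At the saddle point the same bond appears as C2-N4 at 1.62 Å at the transition state. For this breaking bond, the forecast of 1.95 Å for C2-N4 came out 0.33 Å too long. The nitrogen-nitrogen contact comes next: the calculation finds N5-N4 at 1.65 Å, and the path ends with N5-N4 at 1.37 Å at the product end of the path. The blind forecast of 1.75 Å for N5-N4 at the transition state came out 0.10 Å too long, which counts as a hit. The remaining new bond stands as C2-O3 at 2.03 Å.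

How far has each bond come? A word on the measure is needed here: by bond order is meant the Wiberg bond order in the IAO basis, at B3LYP-D3(BJ)/def2-SVP. On that measure, N5-N4 has made 67% of its change in bond order at the transition state, and C2-N4 has made 41% of its change in bond order. For the carbon-oxygen bond, C2-O3 has made 25% of its change in bond order. Over the whole set, the three forming and breaking bonds have made 44% of their change in bond order on average. On the look of the saddle point, the blind forecast that the transition state would be late does not hold: the transition state is central.

Last comes the energy, and its convention has to be said once: unless something else is named, an energy here is an electronic energy at ωB97M-V/def2-TZVP on geometries from B3LYP-D3(BJ)/def2-SVP in the gas phase, and a barrier is counted from the complex of the two partners. The climb can be looked at from the separated molecules, where the 24.8 kcal/mol of electronic energy to distort partner A, the 10.8 kcal/mol of electronic energy to distort partner B and the electronic interaction energy of 5.5 kcal/mol between them add up to the barrier of 41.1 kcal/mol in electronic energy above the separated molecules at B3LYP-D3(BJ)/def2-SVP in the gas phase. Counted from the complex, the computed profile shows a barrier in electronic energy above the complex of the two partners at ωB97M-V/def2-TZVP//B3LYP-D3(BJ)/def2-SVP in the gas phase that comes to 50.4 kcal/mol. As to the height, the blind forecast of 45.0 kcal/mol for the barrier in electronic energy above the complex of the two partners at ωB97M-V/def2-TZVP//B3LYP-D3(BJ)/def2-SVP in the gas phase came out 5.4 kcal/mol too low.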